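`C[N+:4](C(O)O)([O-:2])[CH3:7]`

C7-O2 has to be made and C7-N4 has to be broken in the step `C[N+:4](C(O)O)([O-:2])[CH3:7]>>C[N:4](C(O)O)[O:2][CH3:7]`. A carbon-oxygen bond forms and a carbon-nitrogen bond breaks: this step and the other members of its class, steps that start from one molecule, taken from a public data set and computed anew, share this pattern of bonds. The sorting looks at the changing bonds and at which of them share an atom, at nothing beyond in the molecule; the members hold up to 10 non-hydrogen atoms. The reactant is a tertiary amine oxide, a single molecule with a formal positive charge on N4 and a formal negative charge on O2; the two formal charges cancel over the molecule. N4 has four bonds to non-hydrogen atoms: one to O2, one to the methyl carbon C7, one to a second methyl carbon that carries no label, and one to a carbon bearing two hydroxyl groups and one hydrogen. O2 is terminal, bonded to N4 alone. C7 bears three hydrogens, and its one bond to a non-hydrogen atom is C7-N4. O2 and C7 are not bonded to each other in the reactant, and each is attached to N4. Both bonds that change share C7, and the atoms at their other ends, N4 and O2, are directly joined by a nitrogen-oxygen bond as drawn. The product is an uncharged hydroxylamine ether in which C7-O2 is the new bond: O2 now bears the methyl carbon C7 as well as N4, and N4, with three bonds to non-hydrogen atoms, carries no formal charge. Both barriers count from the minimum at the reactant end of the path, at B3LYP-D3(BJ)/def2-SVP, with geometries and harmonic frequencies of that level, as an ideal gas at 298.15 K and 1 atm; in this class one molecule passes through the saddle point. Three terms lead from the electronic barrier to the free energy of activation: zero-point energy, thermal enthalpy, and minus the temperature times the entropy, each as a change. This step has an electronic barrier of 58.0 kcal/mol; in free energy it stands at 55.8 kcal/mol: a correction of -2.2 kcal/mol. Taken alone the entropy term amounts to -0.3 kcal/mol; with one molecule, translation is kept and rotation nearly so, and what changes is vibration. 137 of this class's steps give a median correction of -2.3 kcal/mol; their middle four fifths span -3.4 kcal/mol to -0.6 kcal/mol; the step told here lies inside that range. An estimate for a further step of the class: its electronic barrier with 2.3 kcal/mol taken off, give or take 1.7 kcal/mol; at least four counted steps in five bear that out. The rule's answer for this step is 55.7 kcal/mol, the calculated barrier 55.8 kcal/mol; they part by 0.1 kcal/mol: inside the margin.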